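The problem: the reaction is `[H]/N=[C:5](/[NH:2][N:6]=O)[CH3:7]>>O=[N:6][CH3:7].N=[C:5]=[NH:2]`. How high is the barrier, and where between the two sides does the transition state stand? The convention for the answer comes next.

The energies are electronic energies at B3LYP-D3/TZVP in the gas phase, each side as the set optimised it, each molecule on its own: the energies and the saddle point come from the RGD1 data set, which assigned the saddle point to this reaction with a trained classifier and reports no path followed from it at a DFT level. Ours are the bond orders (Wiberg, IAO basis) and the IAO charges, at B3LYP-D3(BJ)/def2-SVP on the set's geometries.

Which bonds change? In the reactant the methyl carbon C7 is bonded to C5, and N2 links C5 to the nitroso nitrogen N6. In the products C7 sits on N6, and C5 and N2 belong to the other molecule. C7-N6 forms, C7-C5 breaks and N2-N6 breaks.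

What kind of transition state is that? The reacting atoms C5, N2, N6 and C7 form a ring of four atoms.

What would one say without a computer? The forecaster reasoned that a methyl group migrates poorly, since it has neither a lone pair nor a pi system to support a bridged arrangement. It reasoned that the cost of this bridged methyl should govern the barrier. The forecaster thought that the weak nitrogen-nitrogen bond and a receptive nitroso nitrogen would take something off that cost. For the geometry it expected a fairly symmetric bridge, with the forming bond expected to be slightly the longer of the two.

How high is the barrier? The calculation gives a barrier of 77.4 kcal/mol above the reactant. On this energy: the blind forecast of 47.0 kcal/mol for the barrier lies 30.4 kcal/mol under the calculated value.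

How do the two sides compare? The calculation gives a 24.9 kcal/mol reaction energy. For the back reaction it gives a reverse barrier above the separate products that comes to 52.5 kcal/mol.

How does the bridge look? The calculation gives lengths of 2.19 Å for C7-N6 and 2.14 Å for C7-C5 and 1.89 Å for N2-N6 at the transition state. On the forming bond: the forecast of 2.15 Å for C7-N6 is 0.04 Å shorter than the calculated value and counts as a hit. On the breaking bond at the methyl carbon: the forecast of 2.08 Å for C7-C5 is 0.06 Å shorter than the calculated value and counts as a hit.

How far have the bonds changed? On the forming bond: C7-N6 has made 36% of its change in bond order. On the two breaking bonds: C7-C5 has made 62% of its change in bond order, and N2-N6 has made 61% of its change in bond order. On average the three forming and breaking bonds stand at 53% of their change in bond order, and the saddle point is central.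

The answer: a barrier of 77.4 kcal/mol above the reactant at B3LYP-D3/TZVP; a central transition state.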